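I look at the drawing first: `F[C:6](CCC/[CH:8]=[CH:3]/[CH:5]=[CH2:7])=[CH2:2]>>F[C@@:6]12CCC[C@@H:8]1[CH:3]=[CH:5][CH2:7][CH2:2]2`. C6 bears a fluorine and is doubly bonded to the methylene end C2. C8 bears one hydrogen and opens a conjugated run through C3 and C5 to the methylene end C7. Three methylene groups link C6 to C8. Now I commit to the bond changes. C7-C2 forms and C8-C6 forms. C2-C6 drops to a single bond, C3-C8 drops to a single bond and C7-C5 drops to a single bond. C5-C3 rises to a double bond. The product has a six-membered ring fused to a five-membered ring. The step drawn here, read from left to right, is an intramolecular Diels-Alder reaction. The calculated saddle point has a cis ring fusion.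

What should the climb cost? The forecaster reasoned that the fluorine was only a weak perturbation of the alkene. It thought the diene and the alkene both unactivated. It expected help from the tether and a mild cost from the boat-like approach. The forecaster concluded that the barrier should be that of an unactivated pair. What about the release? The forecaster reasoned that trading two pi bonds for two sigma bonds should release energy. It expected the fused rings and the fluorinated fusion carbon to trim that release.

I need a convention now. Energies are given in electronic energy at ωB97M-V/def2-TZVP//B3LYP-D3(BJ)/def2-SVP in the gas phase and a barrier is counted from the reactant at its lowest located minimum, unless something else is named. The calculation gives a 31.7 kcal/mol barrier above the reactant at its lowest located minimum, in electronic energy at ωB97M-V/def2-TZVP//B3LYP-D3(BJ)/def2-SVP in the gas phase. The blind forecast of 27.0 kcal/mol for the barrier in electronic energy above the reactant at its lowest located minimum at ωB97M-V/def2-TZVP//B3LYP-D3(BJ)/def2-SVP in the gas phase turned out 4.7 kcal/mol too low.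

That was bare electronic energy. I change the kind of energy one step at a time. Next comes a 32.2 kcal/mol barrier above the reactant at its lowest located minimum, in electronic energy with zero-point energy at ωB97M-V/def2-TZVP//B3LYP-D3(BJ)/def2-SVP in the gas phase. Enthalpy brings a 30.9 kcal/mol barrier above the reactant at its lowest located minimum, in enthalpy at ωB97M-V/def2-TZVP//B3LYP-D3(BJ)/def2-SVP in the gas phase. I take a 35.1 kcal/mol barrier above the reactant at its lowest located minimum, in free energy (harmonic, 1 atm) at ωB97M-V/def2-TZVP//B3LYP-D3(BJ)/def2-SVP in the gas phase. The treatment of the low modes brings a 34.3 kcal/mol barrier above the reactant at its lowest located minimum, in free energy (low modes after Grimme, 1 atm) at ωB97M-V/def2-TZVP//B3LYP-D3(BJ)/def2-SVP in the gas phase. With the standard state moved, I have a 35.1 kcal/mol barrier above the reactant at its lowest located minimum, in free energy (harmonic, 1 M) at ωB97M-V/def2-TZVP//B3LYP-D3(BJ)/def2-SVP in the gas phase and a 34.3 kcal/mol barrier above the reactant at its lowest located minimum, in free energy (low modes after Grimme, 1 M) at ωB97M-V/def2-TZVP//B3LYP-D3(BJ)/def2-SVP in the gas phase.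

Now I keep the geometries and change the method. On the geometries optimised at B3LYP-D3(BJ)/def2-SVP, the saddle point's and those of the minima on both sides, the barrier in electronic energy above the reactant at its lowest located minimum in the gas phase comes to 26.7 kcal/mol at B3LYP-D3(BJ)/def2-SVP, 29.6 kcal/mol at B3LYP-D3(BJ)/def2-TZVP, 28.4 kcal/mol at M06-2X/6-31G(d), 30.5 kcal/mol at ωB97X-D/def2-SVP and 31.7 kcal/mol at ωB97M-V/def2-TZVP. I check each shift in turn. Going from B3LYP-D3(BJ)/def2-SVP to B3LYP-D3(BJ)/def2-TZVP//B3LYP-D3(BJ)/def2-SVP, in electronic energy in the gas phase, raises the barrier, counted from the reactant at its lowest located minimum, by 2.9 kcal/mol. Next, going from B3LYP-D3(BJ)/def2-SVP to M06-2X/6-31G(d)//B3LYP-D3(BJ)/def2-SVP, in electronic energy in the gas phase, raises the barrier, counted from the reactant at its lowest located minimum, by 1.7 kcal/mol. Then going from B3LYP-D3(BJ)/def2-SVP to ωB97X-D/def2-SVP//B3LYP-D3(BJ)/def2-SVP, in electronic energy in the gas phase, raises the barrier, counted from the reactant at its lowest located minimum, by 3.8 kcal/mol.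

Solvent comes last. Going from the gas phase to a conductor-like polarizable continuum model of acetonitrile at B3LYP-D3(BJ)/def2-SVP, in electronic energy, moves the barrier, counted from the reactant at its lowest located minimum, by 0.7 kcal/mol: the two values count as about the same, and going from the gas phase to the SMD (solvation model based on density) continuum model of acetonitrile at B3LYP-D3(BJ)/def2-SVP, in electronic energy, moves the barrier, counted from the reactant at its lowest located minimum, by 0.0 kcal/mol: the two values count as about the same. Going from the gas phase to a conductor-like polarizable continuum model of toluene at B3LYP-D3(BJ)/def2-SVP, in electronic energy, moves the barrier, counted from the reactant at its lowest located minimum, by 0.4 kcal/mol: the two values count as about the same, and going from the gas phase to the SMD (solvation model based on density) continuum model of toluene at B3LYP-D3(BJ)/def2-SVP, in electronic energy, moves the barrier, counted from the reactant at its lowest located minimum, by 0.1 kcal/mol: the two values count as about the same.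

Where does the step lead? The step has a reaction energy that comes to -44.3 kcal/mol between the minima at the two ends of the path, in electronic energy at ωB97M-V/def2-TZVP//B3LYP-D3(BJ)/def2-SVP in the gas phase. The path shows a reaction energy that comes to -39.7 kcal/mol between the minima at the two ends of the path, in electronic energy at B3LYP-D3(BJ)/def2-SVP in the gas phase. I also have a reaction energy that comes to -39.6 kcal/mol between the reactant and the product, each at its lowest located minimum, in electronic energy at ωB97M-V/def2-TZVP//B3LYP-D3(BJ)/def2-SVP in the gas phase. On the release itself, the blind forecast of -38.0 kcal/mol for the reaction energy in electronic energy between the reactant and the product, each at its lowest located minimum at ωB97M-V/def2-TZVP//B3LYP-D3(BJ)/def2-SVP in the gas phase turned out 1.6 kcal/mol too high, which counts as a hit.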